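What has to be made and broken in `[H]\N=[CH:6]/[C:8](=[C:9](O)/C=N/[H])[NH2:7]>>[H]/N=[CH:6]\[C:9](O)(/C=N/[H])[C-:8]=[NH2+:7]`?

C9-C6 has to be made and C8-C6 has to be broken. The bonds that change in this step: a carbon-carbon bond forms, a carbon-carbon bond breaks, a carbon-nitrogen single bond becomes a double bond and a carbon-carbon double bond becomes a single bond; the members of its class, steps that start from one molecule, drawn from a public data set and recomputed here, share this pattern. The sorting looks at the changing bonds and at which of them share an atom, at nothing beyond in the molecule; the members hold up to 10 non-hydrogen atoms.

The reactant is an open chain drawn with no formal charges. At its centre stands the double bond C9-C8, and neither of these two carbons bears a hydrogen. C8 carries N7, the nitrogen of an amino group with two hydrogens, and C6, an imine carbon with one hydrogen, double-bonded to a nitrogen that holds one hydrogen of its own. C9 carries a hydroxyl group and another imine group of the same build, joined through its carbon. At the saddle point C6, C8 and C9 form a three-membered ring, with N7 outside it. C8-N7 rises to a double bond and C9-C8 drops to a single bond. In the product C9 has four single bonds: to the hydroxyl oxygen, to both imine carbons and to C8. C8 has two neighbours, C9 and N7, and a formal negative charge, and N7 bears a formal positive charge.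

Measured from the minimum at the reactant end of the path, the two barriers share one level, B3LYP-D3(BJ)/def2-SVP in the gas phase, which also gave geometries and harmonic frequencies; in this class one molecule passes through the saddle point. At absolute zero the vibrations still hold energy, the zero-point energy; its change up to the saddle point corrects the electronic barrier. In electronic energy the barrier is 68.3 kcal/mol, with zero-point energy 66.4 kcal/mol: this step's correction comes to -1.9 kcal/mol. Over 110 counted steps of the class: a median correction of -2.0 kcal/mol, -2.6 kcal/mol to -1.6 kcal/mol for four in five; this step's correction lies inside that range. Taking 2.0 kcal/mol off the electronic barrier of each of these steps gave the one with zero-point energy to within 0.6 kcal/mol in at least four cases in five: the margin to keep. Here: 66.3 kcal/mol with the median correction, 66.4 kcal/mol by the calculation: 0.1 kcal/mol apart, inside the margin.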